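Let us start with the bonds, and you can follow them on the methyl member, `C[C:5]([CH:1]=[CH2:3])=[CH2:4].O=[N+]([O-])[CH:2]=[CH2:8]>>C[C:5]1=[CH:1][CH2:3][C@H:2]([N+](=O)[O-])[CH2:8][CH2:4]1`. Two new bonds are needed: C3-C2 forms and C4-C8 forms. Inside the diene, C3-C1 drops to a single bond, C5-C4 drops to a single bond, and C1-C5 rises to a double bond. In the nitroalkene, C2-C8 drops to a single bond. No bond is broken outright. The reacting atoms of this member form a ring of six atoms at the transition state, and the drawn product is a six-membered ring with one double bond left in it.

What stays fixed across the seven members? The nitroalkene `[CH2:8]=[CH:2][N+](=O)[O-]` is the same every time, and the nitro group always stands on C2. What changes? Only the group on C5. Read the labelled diene `C[C:5]([CH:1]=[CH2:3])=[CH2:4]` with care. C5 is an inner carbon of the diene, bonded to C4 and to C1. C4 is the methylene end that goes into C4-C8. The other end, C3, is two bonds away from C5, by way of C1. You can see that the varied group is next door to one new bond and removed from the other.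

How can you sort the members as drawn? Look at the atom through which the group is attached to C5. In methyl, tert-butyl, cyano and trifluoromethyl it is a carbon, as in `C=CC(=C)C(C)(C)C`, `C=CC(=C)C#N` and `C=CC(=C)C(F)(F)F`. In chloro and fluoro it is a halogen, as in `C=CC(=C)Cl` and `C=CC(=C)F`. In trimethylsilyl it is silicon, as in `C=CC(=C)[Si](C)(C)C`.

Now you need energies, and a convention comes with them: unless something else is named, an energy here is an electronic energy at ωB97M-V/def2-TZVP on geometries from B3LYP-D3(BJ)/def2-SVP in the gas phase, and a barrier is counted from the separated molecules. For our reference case the calculation finds a 14.5 kcal/mol barrier in electronic energy above the separated molecules at ωB97M-V/def2-TZVP//B3LYP-D3(BJ)/def2-SVP in the gas phase for the methyl member. How do chloro and tert-butyl stand to each other? Here the barrier in electronic energy above the separated molecules at ωB97M-V/def2-TZVP//B3LYP-D3(BJ)/def2-SVP in the gas phase for the chloro member, 15.5 kcal/mol, is higher than that for the tert-butyl member, 12.3 kcal/mol. Next in line is cyano, set beside fluoro: the barrier in electronic energy above the separated molecules at ωB97M-V/def2-TZVP//B3LYP-D3(BJ)/def2-SVP in the gas phase for the cyano member, 16.1 kcal/mol, and that for the fluoro member, 16.2 kcal/mol, are about the same. What about silicon on C5? In the computed series the barrier in electronic energy above the separated molecules at ωB97M-V/def2-TZVP//B3LYP-D3(BJ)/def2-SVP in the gas phase for the trimethylsilyl member, 11.6 kcal/mol, is lower than that for the trifluoromethyl member, 14.7 kcal/mol. How wide is the whole spread? The seven values span a range of 4.6 kcal/mol between the lowest and the highest value of the barrier in electronic energy above the separated molecules at ωB97M-V/def2-TZVP//B3LYP-D3(BJ)/def2-SVP in the gas phase in the series.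

Turn to the shape of the saddle point. Which of the two new bonds has come further? One definition is due here: by bond order is meant the Wiberg bond order in the IAO basis, at B3LYP-D3(BJ)/def2-SVP. With methyl on C5, C4-C8 at the transition state of the methyl member, 2.10 Å, is shorter than C3-C2, 2.49 Å, and at the transition state of the methyl member, C3-C2 is less advanced than C4-C8. Take trifluoromethyl as a second case, where C3-C2 at the transition state of the trifluoromethyl member, 2.45 Å, is longer than C4-C8, 2.14 Å, and at the transition state of the trifluoromethyl member, C3-C2 is less advanced than C4-C8. How evenly do the bonds change in these two? The optimised structures show a synchronicity of 0.68 at the transition state of the methyl member and a synchronicity of 0.76 at the transition state of the trifluoromethyl member. Where along the path does the saddle point lie? Across the series, the transition state is early in all seven members.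

That leaves the energy of the products. You have seven cyclohexenes that differ in the group on the ring double bond, for instance `C[C:5]1=[CH:1][CH2:3][C@H:2]([N+](=O)[O-])[CH2:8][CH2:4]1` and `C[Si](C)(C)[C:5]1=[CH:1][CH2:3][C@H:2]([N+](=O)[O-])[CH2:8][CH2:4]1`. Look at four of the values. The methyl case comes out with a reaction energy for the methyl member of -51.3 kcal/mol in electronic energy between the separate, relaxed molecules of the two sides at ωB97M-V/def2-TZVP//B3LYP-D3(BJ)/def2-SVP in the gas phase. For fluoro on C5 you find a reaction energy for the fluoro member of -50.8 kcal/mol in electronic energy between the separate, relaxed molecules of the two sides at ωB97M-V/def2-TZVP//B3LYP-D3(BJ)/def2-SVP in the gas phase. The tert-butyl diene has a reaction energy for the tert-butyl member of -53.5 kcal/mol in electronic energy between the separate, relaxed molecules of the two sides at ωB97M-V/def2-TZVP//B3LYP-D3(BJ)/def2-SVP in the gas phase. With silicon on C5 there is a reaction energy for the trimethylsilyl member of -52.4 kcal/mol in electronic energy between the separate, relaxed molecules of the two sides at ωB97M-V/def2-TZVP//B3LYP-D3(BJ)/def2-SVP in the gas phase. Does the reaction energy go along with the barrier here?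

Among the seven members, in every pair that differs in both, the lower barrier in electronic energy above the separated molecules at ωB97M-V/def2-TZVP//B3LYP-D3(BJ)/def2-SVP in the gas phase goes with the lower reaction energy between the separate, relaxed molecules of the two sides; in six further pairs the barrier differs though the reaction energy does not.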